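`C=[C:5]1[CH-:6][C:3](C)(C)[NH2+:8]1`

Bonds to sort out in this step: C3-N8 and C3-C6, as they stand in `C=[C:5]1[CH-:6][C:3](C)(C)[NH2+:8]1>>C=[C:5]([CH:6]=[C:3](C)C)[NH2:8]`. A class here gathers steps in which the same bonds change; in this step a carbon-nitrogen bond breaks and a carbon-carbon single bond becomes a double bond; its fellow members are steps that start from one molecule, from a public data set, recomputed here. For the class it counts which bonds change and which of them share an atom, nothing else in the molecule; no member has more than 10 non-hydrogen atoms.

The reactant is a four-membered ring made of C3, C6, C5 and N8, and it carries two formal charges. N8 bears two hydrogens and the plus charge, and it is bonded to C3 and to C5. C6 bears one hydrogen and the minus charge, and it also stands between C3 and C5. The two charged atoms therefore lie across the ring from each other, with no bond between them. C3 has no hydrogen: beyond its ring bonds to C6 and N8 it holds two methyl groups. C5 has no hydrogen either: outside the ring it holds a double bond to a methylene end.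

C3-N8 breaks and the ring opens. C3-C6 rises to a double bond, which puts the two methyl groups on a doubly bonded carbon. The product `C=[C:5]([NH2:8])[CH:6]=[C:3](C)C` is an open-chain diene with no formal charges: N8 is now an uncharged amino group on C5, and C6 bears one hydrogen and no charge.

In this class one molecule passes through the saddle point; level, geometries and harmonic frequencies: B3LYP-D3(BJ)/def2-SVP, gas phase; both barriers count from the minimum at the reactant end of the path. At absolute zero the vibrations still hold energy, the zero-point energy; its change up to the saddle point corrects the electronic barrier. This step has an electronic barrier of 7.6 kcal/mol; with zero-point energy it stands at 6.3 kcal/mol: a correction of -1.3 kcal/mol. Four in five of 74 counted steps of the class show a correction from -1.4 kcal/mol to -0.7 kcal/mol, median -1.1 kcal/mol; this step's correction lies inside that range. On a further step of the class take 1.1 kcal/mol off the electronic barrier and keep a margin of 0.4 kcal/mol: that held in at least four of five counted steps. For this step the median correction gives 6.5 kcal/mol, the computed barrier 6.3 kcal/mol: a gap of 0.2 kcal/mol, inside the margin.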